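`C1CC([CH2:11]/[CH:7]=[CH:4]\[CH:3]=[CH:6]/[CH:8]=[CH2:10])C1>>C1CC(/[CH:11]=[CH:7]/[CH:4]=[CH:3]\[CH:6]=[CH:8]/[CH3:10])C1`

`CCOC(=O)[CH2:11]/[CH:7]=[CH:4]\[CH:3]=[CH:6]/[CH:8]=[CH2:10]>>CCOC(=O)/[CH:11]=[CH:7]/[CH:4]=[CH:3]\[CH:6]=[CH:8]/[CH3:10]`

Each of the two reactions drawn here, read from left to right, is a [1,7]-sigmatropic hydrogen shift.

Same in both reactions: a seven-carbon chain running C11, C7, C4, C3, C6, C8, C10, with double bonds drawn at C7-C4, C3-C6 and C8-C10. So each reactant is a triene with a saturated C11 at one end and a methylene end at C10. For the cyclobutyl member and the ethoxycarbonyl member alike, H11-C11 breaks and H11-C10 forms. Along the chain, C11-C7, C4-C3 and C6-C8 rise to double bonds, while C7-C4, C3-C6 and C8-C10 drop to single bonds.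

The one change is the group on C11. In the cyclobutyl member, that group is joined to C11 through a ring carbon. The cyclobutyl group is a saturated ring of four carbons. In the ethoxycarbonyl member, an ethyl ester is joined to C11 through its carbonyl carbon. Either way, the varied group sits directly on an atom that loses a bond, the carbon giving up H11. Each product is a triene with a methyl end at C10 and the group still on C11, now a doubly bonded carbon: a cyclobutyl-substituted triene from the cyclobutyl member, an ethyl ester from the ethoxycarbonyl member.

The kind of energy and the medium stay the same throughout: electronic energy, in the gas phase; a barrier means, for both members, the height above the reactant at its lowest located minimum; two barriers that lie 1.0 kcal/mol or less apart count as too close to call; each structure is the one optimised at B3LYP-D3(BJ)/def2-SVP, whatever the level of its energy.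

At B3LYP-D3(BJ)/def2-SVP one finds a barrier of 20.7 kcal/mol for the cyclobutyl member and of 17.5 kcal/mol for the ethoxycarbonyl member; the gap is 3.2 kcal/mol, and the lower barrier is the ethoxycarbonyl member's.

At ωB97M-V/def2-TZVP the calculation gives 26.9 kcal/mol for the cyclobutyl member and 24.3 kcal/mol for the ethoxycarbonyl member, a gap of 2.6 kcal/mol with the ethoxycarbonyl member as the lower.

With the change of level the cyclobutyl member's barrier moves by +6.2 kcal/mol and the ethoxycarbonyl member's by +6.8 kcal/mol; the gap, the ethoxycarbonyl member's barrier less the cyclobutyl member's, goes from -3.2 kcal/mol to -2.6 kcal/mol: a move of 0.6 kcal/mol.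

Among 165 counted pairs that 68 reactions of the class form, the sizes of the moves have these medians: 6.2 kcal/mol for a barrier, 0.5 kcal/mol for a gap; for eight of ten gaps the move is 0.8 kcal/mol or less; where the gap is called at B3LYP-D3(BJ)/def2-SVP, in 103 pairs, the order holds at ωB97M-V/def2-TZVP in 80, turns in none and is too close to call in 23; the class's count takes in this pair too.

Where a further pair of the class comes in, the gap at B3LYP-D3(BJ)/def2-SVP stands for the gap at ωB97M-V/def2-TZVP, give or take 0.8 kcal/mol in eight cases of ten; a single barrier is another matter: its median move, 6.2 kcal/mol, is at least twice the gap's, 0.5 kcal/mol; how true either level is lies outside these numbers.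

The gap of this pair moves by 0.6 kcal/mol, which lies within the 0.8 kcal/mol that covers eight cases of ten; the pair's order holds: the ethoxycarbonyl member has the lower barrier at B3LYP-D3(BJ)/def2-SVP and at ωB97M-V/def2-TZVP.

How often such an estimate holds was counted on some computed cases of the class; for further cases it may hold less often.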